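`C/[CH:1]=[CH:8]/[CH:3]=[CH2:9].O=C/[CH:2]=[CH:6]/Cl`

What happens to the barrier of this ring closure when the methyl group on C1 is replaced by an acetoxy group?

Start with the drawings. The methyl member has the diene `[CH2:9]=[CH:3]/[CH:8]=[CH:1]/C` and the acetoxy member has the diene `[CH2:9]=[CH:3]/[CH:8]=[CH:1]/OC(C)=O`, and both meet `O=C/[CH:2]=[CH:6]/Cl`. That partner carries an aldehyde group on C2 and a chlorine on C6. The varied group stands directly on C1, an atom that gains a bond. The methyl group is joined to C1 through carbon, the acetoxy group through oxygen. Two bonds form, C1-C2 and C9-C6. C3-C8 rises to a double bond, while C9-C3, C8-C1 and C6-C2 drop to single bonds. At the endo transition state, with the aldehyde group s-cis to the C6-C2 double bond, the reacting atoms form a ring of six atoms.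

What would one expect from these drawings alone? The forecaster reasoned that both groups would push electrons into the diene. It reasoned that this push should lower the barrier. It thought the lone pair on the acetoxy oxygen would give a stronger push than the methyl group. It expected some repulsion between the acetoxy group and the incoming aldehyde, and it judged that this penalty would count for less than the electronic advantage. The forecaster concluded that the acetoxy member should have the lower barrier. It also guessed the size of the gap.

Unless something else is named, an energy here is an electronic energy at ωB97M-V/def2-TZVP on geometries from B3LYP-D3(BJ)/def2-SVP in the gas phase, and a barrier is counted from the separated molecules. On the direction of the change, the blind forecast that the acetoxy member would have the lower barrier holds: the barrier in electronic energy above the separated molecules at ωB97M-V/def2-TZVP//B3LYP-D3(BJ)/def2-SVP in the gas phase for the methyl member, 16.7 kcal/mol, is higher than that for the acetoxy member, 15.6 kcal/mol. In the calculation, the barrier in electronic energy above the separated molecules at ωB97M-V/def2-TZVP//B3LYP-D3(BJ)/def2-SVP in the gas phase of the acetoxy member lies 1.1 kcal/mol below that of the methyl member. The blind forecast of 1.5 kcal/mol for the gap by which the acetoxy member would lie below the other, both barriers taken in electronic energy above the separated molecules at ωB97M-V/def2-TZVP//B3LYP-D3(BJ)/def2-SVP in the gas phase, came out 0.4 kcal/mol too large, which counts as a hit.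

Now look inside the two transition states. The bond orders are of Wiberg's kind, in the IAO basis and the charges are IAO charges, at B3LYP-D3(BJ)/def2-SVP. The varied group stands on C1. The bond to ask about next is C1-C2. At the transition state of the methyl member, C1-C2 is less advanced than C9-C6, and at the transition state of the acetoxy member, C1-C2 is less advanced than C9-C6. The transition state is early in both members. Set side by side, the two members are about the same in the share of its change in bond order that C9-C6 has made, the share of its change in bond order that C1-C2 has made, the charge on C9, the charge on C6 and the charge on C2, all at the transition state. One reacting atom remains, C1 itself, the carbon that carries the varied group. There, the charge on C1 at the transition state of the acetoxy member, 0.08 e, is more positive than that at the transition state of the methyl member, -0.08 e.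

The step ends in a six-membered ring, drawn as `C[C@@H]1C=CC[C@@H](Cl)[C@@H]1C=O` for the methyl member and `CC(=O)O[C@H]1C=CC[C@H](Cl)[C@H]1C=O` for the acetoxy member. For the energy of that closure, the reaction energy in electronic energy between the separate, relaxed molecules of the two sides at ωB97M-V/def2-TZVP//B3LYP-D3(BJ)/def2-SVP in the gas phase for the methyl member, -44.0 kcal/mol, is higher than that for the acetoxy member, -45.9 kcal/mol. For the second pair of barriers, the barrier in electronic energy above the separated molecules at B3LYP-D3(BJ)/def2-SVP in the gas phase for the methyl member, 9.8 kcal/mol, is higher than that for the acetoxy member, 8.2 kcal/mol.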